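`Clc1cncc(Cl)c1N/N=[CH:7]/[c:9]1ccc[cH:11][c:8]1-[c:10]1[c:2]([Cl:5])ccc[cH:3]1`

What stays the same on both sides of the step is every bond: the chlorinated pyridine ring, the link of nitrogen to nitrogen, the imine carbon C7 and the pair of benzene rings all keep their connections in `Clc1cncc(Cl)c1N/N=[CH:7]/[c:9]1ccc[cH:11][c:8]1-[c:10]1[c:2]([Cl:5])ccc[cH:3]1`. The step is a turn about the bond that joins two aromatic rings, by way of the flat form. We follow the chain outward from the pyridine ring, through the nitrogen link to C7, and then into the central benzene ring, which joins the outer, chlorine-bearing benzene ring at C10-C8. A neural network potential named OrbMol v2 yielded energies and coordinates. We now mark the neighbours of that joint on the board. Of the four atoms beside the axis, C9 bears an alkene or imine carbon, C11 bears a hydrogen, C2 bears a chlorine and C3 bears a hydrogen. The drawing leaves several things open. Which neighbours meet as the rings cross? How far do the ring planes turn on the way? How near does Cl5 come to the hydrogen on the far side? Does the imine arm stay put? And what does the passage cost? The potential imitates ωB97M-V in def2-TZVPD. We take the geometry first. At the saddle point C2 faces C11 and C3 faces C9. In the form it leaves the angle between the two ring planes is about 70°, at the saddle point 6°, in the form it reaches about 80°. The torsion angle C2-C10-C8-C9 measures 173° at the saddle. Where C2 passes C11, the nearest approach is Cl5···H11 at 2.24 Å. At the transition state, where C3 meets C9, H3···H7 is down to 2.01 Å. We write the numbers for the joint beside the sketch. C10-C8 is 1.49 Å in the form it leaves, 1.51 Å at the saddle and 1.49 Å in the form it reaches. The angle C2-C10-C8 goes from 123° through 127° in the transition state to 122°. The group joined through C9-C7 turns as well. With the three shapes on the board, we turn to the energies. The measure is gas-phase electronic energy, from the starting form. The passage through the plane costs a 20.0 kcal/mol barrier. A single initial conformer stands behind the barrier. The end lies at 0.4 kcal/mol against the start, which counts as level. A second flat form, C2 beside C9, was left out.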